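`O=C1CC[N+:2](=[CH2:9])[N-:5]1.c1coc([C:4]#[CH:1])c1>>O=C1CC[N:2]2[CH2:9][CH:1]=[C:4](c3ccco3)[N:5]12`

`O=C1CC[N+:2](=[CH2:9])[N-:5]1.Fc1c(F)c(F)c([C:4]#[CH:1])c(F)c1F>>O=C1CC[N:2]2[CH2:9][CH:1]=[C:4](c3c(F)c(F)c(F)c(F)c3F)[N:5]12`

Taken from left to right as drawn, each of the two reactions is a 1,3-dipolar cycloaddition of an azomethine imine to an alkyne.

The 2-furyl member and the pentafluorophenyl member share one partner on the left-hand side: the azomethine imine, a five-membered ring with a carbonyl group, two methylene groups and two adjacent nitrogens. In it N2 carries a formal plus charge and a double bond to the methylene carbon C9, which stands outside the ring. N5, the ring nitrogen bonded to the carbonyl carbon, carries a formal minus charge. The other partner on the left-hand side is a terminal alkyne: C1 carries the hydrogen and C4 carries the group. On the right-hand side each member has one neutral molecule with two five-membered rings that share a nitrogen-nitrogen bond. The new ring runs through N2, C9, C1, C4 and N5. Two bonds form, C9-C1 and N5-C4. C9-N2, double on the left, drops to a single bond. C1-C4 is triple on the left and double on the right. The formal charges on N2 and N5 are gone.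

The one changed group is the substituent on C4. The 2-furyl member has a furan ring there, joined through the carbon next to its oxygen. The pentafluorophenyl member has a benzene ring with five fluorines, joined through the sixth ring carbon. On both sides the group is bonded directly to C4, an atom whose bonds change: an alkyne carbon on the left, and on the right a ring alkene carbon bonded to N5.

Which member has the lower, that is the more negative, reaction energy is said only for differences above 1.0 kcal/mol; only the level changes; the reaction energies stay electronic and in the gas phase; right-hand side less left-hand side, taken between the separate, relaxed molecules of the two sides: that is either member's reaction energy; at neither level is a structure relaxed again: reactants and products stand as optimised at B3LYP-D3(BJ)/def2-SVP.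

The 2-furyl member's reaction energy at B3LYP/def2-SVP amounts to -55.5 kcal/mol, the pentafluorophenyl member's to -52.4 kcal/mol, so that the 2-furyl member lies 3.1 kcal/mol lower.

At B3LYP-D3(BJ)/def2-SVP the 2-furyl member shows a reaction energy of -62.9 kcal/mol, the pentafluorophenyl member one of -60.8 kcal/mol, so that the 2-furyl member lies 2.1 kcal/mol lower.

The difference, the pentafluorophenyl member's reaction energy less the 2-furyl member's, is what a formal exchange would cost or give: the pentafluorophenyl member's reaction forwards together with the 2-furyl member's backwards.

Putting B3LYP-D3(BJ)/def2-SVP in place of B3LYP/def2-SVP shifts the 2-furyl member's reaction energy by -7.4 kcal/mol and the pentafluorophenyl member's by -8.4 kcal/mol; the difference reads +3.1 kcal/mol at B3LYP/def2-SVP and +2.1 kcal/mol at B3LYP-D3(BJ)/def2-SVP and so changes by 1.0 kcal/mol.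

For 263 counted pairs from 257 reactions of the class, a pair's difference changes by a median of 0.6 kcal/mol, against 7.6 kcal/mol for a reaction energy alone, both as sizes; in eight pairs out of ten the change is 0.9 kcal/mol or less; ranking is possible at B3LYP/def2-SVP for 214 pairs: at B3LYP-D3(BJ)/def2-SVP the ranking comes out the same in 193, opposite in none, too close to call in 21; the pairs counted for the class include this pair.

For a pair of the class that was not counted, carry the difference at B3LYP/def2-SVP over unchanged; eight times out of ten the difference at B3LYP-D3(BJ)/def2-SVP lies within 0.9 kcal/mol of that; the lower member stays the lower in 193 of 214 pairs that can be ranked; for a single reaction energy the median shift is 7.6 kcal/mol: at least twice a difference's 0.6 kcal/mol; the counts compare one setting with the other and give no verdict on either level.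

Held against that rule, this pair's difference changes by 1.0 kcal/mol, outside the rule's 0.9 kcal/mol; the ranking is the same both times: the 2-furyl member lies lower at B3LYP/def2-SVP and at B3LYP-D3(BJ)/def2-SVP.

How often such an estimate holds was counted on some computed cases of the class; for further cases it may hold less often.

With the geometries unchanged, a better level, ωB97M-V/def2-TZVP, gives reaction energies of -60.0 kcal/mol for the 2-furyl member and -59.0 kcal/mol for the pentafluorophenyl member. By those values the two reaction energies are too close to rank.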